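I start with the groups on the reacting atoms in `CC(=O)/[CH:5]=[CH:2]/[CH:4]=[CH2:6].c1coc(C[CH:8]=[O:3])n1>>CC(=O)[C@@H:5]1[CH:2]=[CH:4][CH2:6][C@@H:8](Cc2ncco2)[O:3]1`. C5 carries a methyl ketone. C6 is a bare methylene end. C8 is the aldehyde carbon, and beside it sits a methylene group bearing an oxazole ring. O3 is the aldehyde oxygen. The step drawn here, read from left to right, is a hetero-Diels-Alder reaction of a diene with a heterodienophile. Two bonds form, C6-C8 and C5-O3. C2-C5, C6-C4 and C8-O3 each drop to a single bond. C4-C2 rises to a double bond. The transition state I follow is exo, with the ketone carbonyl s-cis to the C2-C5 double bond and the reacting atoms in a ring of six.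

Now, what should the climb cost? The forecaster reasoned that the ketone would make the diene a poor partner for an unactivated aldehyde. It judged that the electronics would match badly in either direction. The forecaster thought the carbonyl oxygen would be a weak nucleophile toward the diene terminus. It concluded that this mismatch would push the barrier up. And the whole step? The forecaster reasoned that turning two pi bonds into two sigma bonds would release energy. It expected the strong carbonyl pi bond and the lost conjugation to give some of that back. It concluded that the step would be moderately downhill.

I fix the convention before I touch a number. The setting, unless another is named: electronic energy, ωB97M-V/def2-TZVP//B3LYP-D3(BJ)/def2-SVP, the gas phase, with a barrier measured from the separated molecules. The calculation gives a 22.7 kcal/mol barrier at ωB97M-V/def2-TZVP//B3LYP-D3(BJ)/def2-SVP in the gas phase, in electronic energy, above the separated molecules. The blind forecast of 30.0 kcal/mol for the barrier in electronic energy above the separated molecules at ωB97M-V/def2-TZVP//B3LYP-D3(BJ)/def2-SVP in the gas phase turned out 7.3 kcal/mol too high.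

I go one term further. The computed climb now comes to a 25.1 kcal/mol barrier at ωB97M-V/def2-TZVP//B3LYP-D3(BJ)/def2-SVP in the gas phase, in electronic energy with zero-point energy, above the separated molecules. Enthalpy is the next stop, and the calculation has a 24.0 kcal/mol barrier at ωB97M-V/def2-TZVP//B3LYP-D3(BJ)/def2-SVP in the gas phase, in enthalpy, above the separated molecules. Then free energy, where I find a 39.3 kcal/mol barrier at ωB97M-V/def2-TZVP//B3LYP-D3(BJ)/def2-SVP in the gas phase, in free energy (harmonic, 1 atm), above the separated molecules. I change the treatment of the low modes and read a 40.1 kcal/mol barrier at ωB97M-V/def2-TZVP//B3LYP-D3(BJ)/def2-SVP in the gas phase, in free energy (low modes after Grimme, 1 atm), above the separated molecules. The standard state of a free energy is the reference at which each species is counted, and for dissolved species that reference is a fixed concentration. On that footing the calculation holds a 37.4 kcal/mol barrier at ωB97M-V/def2-TZVP//B3LYP-D3(BJ)/def2-SVP in the gas phase, in free energy (harmonic, 1 M), above the separated molecules and a 38.2 kcal/mol barrier at ωB97M-V/def2-TZVP//B3LYP-D3(BJ)/def2-SVP in the gas phase, in free energy (low modes after Grimme, 1 M), above the separated molecules.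

Now I keep the structures and change the method. Level after level on the same structures (the saddle point and the minima on both sides, from B3LYP-D3(BJ)/def2-SVP), the barrier in electronic energy above the separated molecules in the gas phase reads 16.2 kcal/mol at B3LYP-D3(BJ)/def2-SVP, 21.5 kcal/mol at M06-2X/6-311+G(d,p), 18.8 kcal/mol at M06-2X/6-31G(d) and 22.7 kcal/mol at ωB97M-V/def2-TZVP. I take the shifts one at a time. Set against B3LYP-D3(BJ)/def2-SVP, M06-2X/6-31G(d)//B3LYP-D3(BJ)/def2-SVP raises the barrier, counted from the separated molecules, by 2.6 kcal/mol; both barriers are in electronic energy in the gas phase. Set against B3LYP-D3(BJ)/def2-SVP, M06-2X/6-311+G(d,p)//B3LYP-D3(BJ)/def2-SVP raises the barrier, counted from the separated molecules, by 5.3 kcal/mol; both barriers are in electronic energy in the gas phase.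

Last, I ask where the step leads. The geometry's own level gives a reaction energy of -14.4 kcal/mol at B3LYP-D3(BJ)/def2-SVP in the gas phase, in electronic energy, between the minima at the two ends of the path. The path ends on a reaction energy of -18.5 kcal/mol at ωB97M-V/def2-TZVP//B3LYP-D3(BJ)/def2-SVP in the gas phase, in electronic energy, between the minima at the two ends of the path. The separate molecules give a reaction energy of -27.6 kcal/mol at ωB97M-V/def2-TZVP//B3LYP-D3(BJ)/def2-SVP in the gas phase, in electronic energy, between the separate, relaxed molecules of the two sides. The blind forecast of -15.0 kcal/mol for the reaction energy in electronic energy between the separate, relaxed molecules of the two sides at ωB97M-V/def2-TZVP//B3LYP-D3(BJ)/def2-SVP in the gas phase turned out 12.6 kcal/mol too high.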